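`N#CC[C:6]#[N+:1][S-:3].O=C/[CH:9]=[CH:2]/c1ccco1>>N#CC[C:6]1=[N:1][S:3][C@@H:2](c2ccco2)[C@@H:9]1C=O`

`[CH:6]#[N+:1][S-:3].O=C/[CH:9]=[CH:2]/c1ccco1>>O=C[C@H:9]1[CH:6]=[N:1][S:3][C@@H:2]1c1ccco1`

Taken from left to right as drawn, the one reaction is a 1,3-dipolar cycloaddition of a nitrile sulfide to an alkene and so is the other.

The alkene is the same in the cyanomethyl member and in the hydrogen member: a carbon-carbon double bond, C9-C2, with an aldehyde group on C9 and a furan ring on C2. On the left-hand side of each reaction this alkene stands beside a nitrile sulfide, a chain of the three atoms C6, N1 and S3, with a triple bond C6-N1, a positive formal charge on N1 and a negative formal charge on S3. The right-hand side of each reaction is a single molecule that holds every atom of the left-hand side, built on a five-membered ring of C6, N1, S3, C2 and C9.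

That ring has two bonds that the left-hand side lacks: C6-C9 forms, and S3-C2 forms. No bond is gone outright. C9-C2 drops to a single bond. C6-N1 is a triple bond on the left-hand side and a double bond on the right-hand side. N1 and S3 carry no formal charge in the ring.

The one group that is changed sits on C6, on both sides of the reaction, and C6 is itself an atom whose bonds change. In the hydrogen member that group is a hydrogen atom. In the cyanomethyl member it is a cyanomethyl group: its methylene carbon is bonded directly to C6, and its cyano group stands one carbon away from C6.

For both members the reaction energy is taken between the separate, relaxed molecules of the two sides, right-hand side less left-hand side; reaction energies are ranked with their signs, the more negative being the lower, and not ranked at 1.0 kcal/mol or less apart; the reaction energies compared are electronic ones, for the gas phase; the same structures, those optimised at B3LYP-D3(BJ)/def2-SVP, are used at both levels.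

The cyanomethyl member's reaction energy at B3LYP-D3(BJ)/def2-SVP amounts to -40.6 kcal/mol, the hydrogen member's to -35.5 kcal/mol; the cyanomethyl member's reaction energy is the lower of the two, by 5.1 kcal/mol.

At ωB97M-V/def2-TZVP the reaction energy of the cyanomethyl member is -50.8 kcal/mol and that of the hydrogen member -44.7 kcal/mol; the difference comes to 6.1 kcal/mol, and the lower value belongs to the cyanomethyl member.

Subtracting the cyanomethyl member's reaction energy from the hydrogen member's gives the energy of a formal exchange: the hydrogen member's reaction forwards, the cyanomethyl member's backwards.

The step from B3LYP-D3(BJ)/def2-SVP to ωB97M-V/def2-TZVP changes the reaction energy of the cyanomethyl member by -10.2 kcal/mol and that of the hydrogen member by -9.2 kcal/mol; with its sign, the difference is +5.1 kcal/mol before and +6.1 kcal/mol after the change, 1.0 kcal/mol apart.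

In this class, where 1,131 pairs of 621 reactions are counted, signs aside, the median is 7.4 kcal/mol for a reaction energy's shift and 0.5 kcal/mol for a difference's change, and 1.1 kcal/mol bounds the change in eight pairs out of ten; for the 879 pairs that can be ranked at B3LYP-D3(BJ)/def2-SVP, the ranking at ωB97M-V/def2-TZVP is the same in 798, reversed in none and too close to call in 81; that count includes this pair.

If a further pair from the class is to be judged, take the difference as it stands at B3LYP-D3(BJ)/def2-SVP and use that value at ωB97M-V/def2-TZVP: eight pairs out of ten stay within 1.1 kcal/mol; the ranking is kept in 798 of 879 ranked pairs; single reaction energies are shifted at least twice as much, 7.4 kcal/mol against 0.5 kcal/mol in the median; the 1.1 kcal/mol reflects how the differences scatter, not how accurate either level is.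

Carried over unchanged, this pair's difference would be off by 1.0 kcal/mol, within the 1.1 kcal/mol allowed; and the cyanomethyl member keeps the lower reaction energy from B3LYP-D3(BJ)/def2-SVP to ωB97M-V/def2-TZVP.

How often such an estimate holds was counted on some computed cases of the class; for further cases it may hold less often.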